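The four-membered ring of the cyclobutenone `C[Si](C)(C)[C@H:4]1[C:5](=O)[CH:8]=[C:9]1C(F)F` holds four carbon atoms. C4 bears a trimethylsilyl group and one hydrogen. C5 is the carbonyl carbon and stands next to C4. C8 bears one hydrogen and is joined by the ring double bond to C9, and C9 carries the difluoromethyl group. C9 also closes the ring to C4, so the silyl-bearing carbon sits between the carbonyl carbon and the carbon with the difluoromethyl group. The Z-alkene path is drawn from `C[Si](C)(C)[C@@H:4]1[C:5](=O)[CH:8]=[C:9]1C(F)F`, which has the same connectivity and the opposite configuration at C4. The two drawings are mirror images, and either enantiomer can take either path, to the E-alkene or to the Z-alkene.

The reaction breaks C4-C5. In the same step C5-C8 rises to a double bond, C4-C9 rises to a double bond and C8-C9 drops to a single bond. The oxygen stays on C5, which becomes the central carbon of a ketene. Both paths change the same bonds, and they differ in the geometry of the new alkene between C4 and C9. In the E-alkene `C[Si](C)(C)/[CH:4]=[C:9](\[CH:8]=[C:5]=O)C(F)F` the silyl group stands cis to C8 and trans to the difluoromethyl group. In the Z-alkene `C[Si](C)(C)/[CH:4]=[C:9](/[CH:8]=[C:5]=O)C(F)F` the silyl group stands trans to C8 and cis to the difluoromethyl group.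

The forecaster pictured the two paths as two senses of conrotation at C4. The forecaster reasoned that the silyl group would swing outward on the way to the Z-alkene and inward on the way to the E-alkene. The forecaster thought that a large group turning inward would press against C8 and the emerging ketene. The forecaster thought that outward rotation would let the silyl group move into open space. The forecaster argued that a silyl group would act as an electron donor through its carbon-silicon bond (probably a mistake, since in such ring openings silyl usually acts as a σ* acceptor and tends to turn inward) and that a donor on the breaking carbon would rotate outward. The forecaster reasoned that both effects would point toward the Z-alkene path. The forecaster judged that the cis relationship of the silyl and difluoromethyl groups in the Z-alkene would narrow this preference and would not reverse it. The forecaster expected that the Z-alkene path would have the lower barrier and that a definite gap would separate the two paths.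

Unless something else is named, an energy here is an electronic energy at ωB97M-V/def2-TZVP on geometries from B3LYP-D3(BJ)/def2-SVP in the gas phase, and a barrier is counted from the reactant at its lowest located minimum. On the direction of the gap, the blind forecast that the Z-alkene path would have the lower barrier does not hold: the barrier in electronic energy above the reactant at its lowest located minimum at ωB97M-V/def2-TZVP//B3LYP-D3(BJ)/def2-SVP in the gas phase on the Z-alkene path, 29.3 kcal/mol, is higher than that on the E-alkene path, 25.8 kcal/mol. The blind forecast of 4.0 kcal/mol for the gap by which the Z-alkene path would lie below the other, both barriers taken in electronic energy above the reactant at its lowest located minimum at ωB97M-V/def2-TZVP//B3LYP-D3(BJ)/def2-SVP in the gas phase, came out 7.5 kcal/mol too large. Side by side, the barrier in electronic energy above the reactant at its lowest located minimum at ωB97M-V/def2-TZVP//B3LYP-D3(BJ)/def2-SVP in the gas phase of the Z-alkene path lies 3.5 kcal/mol above that of the E-alkene path, and the E-alkene path is favoured over the Z-alkene path, of the paths computed.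

How far has each saddle point come between the ring and the open chain? For this question and the next, by bond order is meant the Wiberg bond order in the IAO basis, by charge the IAO charge, at B3LYP-D3(BJ)/def2-SVP. The E-alkene transition state is late, and the Z-alkene transition state is central. The two carbons of the breaking bond are C4 and C5, and their charges can be set side by side. The two paths are about the same in the charge on C5 and the charge on C4, all at the transition state. The open-chain products come next, each against its ring. The reaction energy in electronic energy between the separate, relaxed molecules of the two sides at ωB97M-V/def2-TZVP//B3LYP-D3(BJ)/def2-SVP in the gas phase on the E-alkene path, -2.5 kcal/mol, and that on the Z-alkene path, -1.5 kcal/mol, are about the same. The two barriers come up once more in a second set of energies, where the barrier in electronic energy above the reactant at its lowest located minimum at B3LYP-D3(BJ)/def2-SVP in the gas phase on the Z-alkene path, 26.1 kcal/mol, is higher than that on the E-alkene path, 23.9 kcal/mol.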